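The bonds to be made and broken are read from the labelled reaction: `CCO[C:6]#[CH:4].C[S:1][OH:8]>>CCO/[CH:6]=[CH:4]/[S@:1](C)=[O:8]`. The step drawn here, read from left to right, is a syn addition of a sulfenic acid to an alkyne over five centres, giving the vinyl sulfoxide. In the alkyne `[CH:4]#[C:6]OCC`, C6 carries the ethoxy oxygen, and C4 is the terminal carbon with its own hydrogen. The sulfenic acid `C[S:1][OH:8]` has S1 between a methyl group and O8, and O8 carries H8. C6-H8 forms at the ethoxy-bearing carbon, C4-S1 forms at the terminal carbon, and O8-H8 breaks. C6-C4 drops from a triple to a double bond, and S1-O8 rises from a single to a double bond. In the product `CCO/[CH:6]=[CH:4]/[S@:1](C)=[O:8]`, C6 bears the former H8 beside the ethoxy group, C4 bears S1 beside its hydrogen, and S1, a stereocentre as drawn, bears the methyl group and O8, now a sulfinyl oxygen. The ethoxy group and the sulfur stand trans across the double bond. The two barriers are taken from the separated molecules; one level serves throughout, B3LYP-D3(BJ)/def2-SVP in the gas phase, for geometries and harmonic frequencies too; in this class two molecules meet at the saddle point. Vibrations keep half a quantum each even at absolute zero: the zero-point energy; its change on the way to the saddle point goes into the barrier. The electronic barrier of this step, 9.6 kcal/mol, becomes 8.7 kcal/mol with zero-point energy: the correction amounts to -0.9 kcal/mol. Four in five corrections among 338 counted steps of this class fall between -1.6 kcal/mol and -0.7 kcal/mol; the median is -1.3 kcal/mol; the step told here lies inside that range. Once 1.3 kcal/mol was taken off, the electronic barrier came within the margin, 0.6 kcal/mol, of the barrier with zero-point energy in at least four of five counted steps; estimate a further step likewise. What the median correction gives here, 8.3 kcal/mol, misses the computed 8.7 kcal/mol by 0.4 kcal/mol: inside the margin.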